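A: `O=[C:6]1[O:12][CH2:13][NH:7]1>>[NH:7]=[CH2:13].O=[C:6]=[O:12]` is the first reaction, and `[H]/[O+]=[C-:9]\[O:2][CH2:4][CH2:1]C>>O[CH:9]=[O:2].C[CH:1]=[CH2:4]` is the second reaction. How wide is the gap between the barrier of the cyclic carbamate that splits into an imine and carbon dioxide and the barrier of the propoxy chain that hands a hydrogen to its divalent carbon and ends as formic acid and propene, in electronic energy and then in free energy?
B: Start with the ring and say what sits on C6.
A: The reactant `O=[C:6]1[O:12][CH2:13][NH:7]1` is a ring of four atoms: C6, O12, C13 and N7. C6 is a carbonyl carbon; it carries an oxygen outside the ring by a double bond and is joined inside the ring to O12 on one side and to N7 on the other. C13 is a methylene group between O12 and N7, and N7 carries one hydrogen. The group around C6 is a carbamate, closed on itself through C13.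
B: Name the ring bonds at C6 and C13 that go.
A: N7-C6 breaks and C13-O12 breaks. The two ring bonds that stay are C6-O12, which rises to a double bond, and C13-N7, which rises to a double bond too. No bond forms. C6 keeps its outer oxygen and ends with O12 as the carbon of `O=[C:6]=[O:12]`, carbon dioxide; N7 and C13 end as `[NH:7]=[CH2:13]`, an imine with its three hydrogens where they were.
B: The hydrogen on N7 and the two on C13 stay on their atoms.
A: Yes. Each of the four reacting atoms is carbon, nitrogen or oxygen, and at the saddle point they form a ring of four atoms.
B: Now the chain; say what C9 is.
A: The reactant `[H]/[O+]=[C-:9]\[O:2][CH2:4][CH2:1]C` is open. C9 has two neighbours, both oxygen: a hydroxyl oxygen, drawn with a positive formal charge and a double bond to C9, and the ether oxygen O2; C9 itself is drawn with a negative formal charge and carries no hydrogen. O2 is joined to a propyl group: the methylene C4, then C1, which bears H1 and one further hydrogen, then a methyl group.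
B: H1 sits on C1, with C4 and O2 between C1 and C9; trace it.
A: C9-H1 forms and C1-H1 breaks: the hydrogen passes from carbon to carbon. C4-O2 breaks, and the chain comes apart there. C9-O2 rises to a double bond and C1-C4 rises to a double bond; the drawn double bond between C9 and the hydroxyl oxygen drops to a single bond. One bond forms and two break. C9, with the former H1, O2 and the hydroxyl group, ends as `O[CH:9]=[O:2]`, formic acid; C1, C4 and the methyl group end as `C[CH:1]=[CH2:4]`, propene. The reacting atoms C9, O2, C4, C1 and H1 form a ring of five atoms at the saddle point.
B: Set the carbamate ring and the propoxy chain side by side.
A: The likenesses. In each a bond between a methylene carbon and an oxygen breaks, the oxygen ends doubly bonded to the carbon it stays with, and the methylene carbon ends in a double bond to its other neighbour. Each reactant has a carbon joined to heteroatoms alone, and that carbon goes into the oxygen-bearing product. Now the contrasts. The first reactant is cyclic and holds a nitrogen; the second is an open chain of carbon, oxygen and hydrogen. The first is drawn without formal charges, the second with a pair of them. The double bond left on the methylene carbon runs to nitrogen in the imine and to carbon in propene. In terms of atoms and fragments, one or more of the bonds that form or break in the second reaction end at a hydrogen atom, in the first reaction none does; both start from one molecule and end as more than one.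
B: Take the carbamate ring, then the propoxy chain.
A: All barriers here stand at ωB97M-V/def2-TZVP on geometries from B3LYP-D3(BJ)/def2-SVP in the gas phase; each barrier is counted from the minimum at the reactant end of the path. Zero-point and thermal terms come from a frequency calculation at B3LYP-D3(BJ)/def2-SVP, at 298.15 K. The barrier of the first reaction, kind by kind, in kcal/mol: 38.2 (electronic energy), 36.0 (with zero-point energy), 36.2 (enthalpy), 35.7 (free energy, harmonic, 1 atm), 35.7 (free energy, low modes after Grimme, 1 M). From electronic energy to free energy, the second reaction's barrier in kcal/mol reads 35.4 (electronic energy), 32.1 (zero-point energy added), 31.8 (enthalpy), 32.7 (free energy, harmonic, 1 atm), 32.4 (free energy, low modes after Grimme, 1 M). Moving the standard state from 1 atm to 1 M leaves both free-energy barriers as they are: in each reaction one species goes in and one saddle point comes out. What is left of the last step once the standard state is set aside, about 0.0 in the first reaction and about -0.4 kcal/mol in the second, is the low modes' treatment after Grimme. For the chain that passes a hydrogen and the ring that keeps all of its own, zero-point energy shifts the second reaction's barrier by -3.3 and the first reaction's by -2.2 kcal/mol; 1.1 kcal/mol lies between the two steps, and the lower one is the second reaction's.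
B: The ring has three bonds to hydrogen, one on N7 and two on C13. The chain has eight: one on the hydroxyl oxygen, two on C4, two on C1 counting H1, three on the methyl group.
A: Counted on the optimised structures, the first reaction has three modes above 2,500 cm-1 in the reactant and three at the saddle point; the second has eight and seven; in both the first count equals the number of bonds to hydrogen atoms.
B: C1-H1 is the bond to hydrogen that breaks in the chain.
A: Divided between the two groups of motions, of the two zero-point steps the modes above 2,500 cm-1 give +0.2 in the first reaction and -3.9 kcal/mol in the second, 4.1 kcal/mol apart, the lower in the second reaction; all other modes together give -2.4 in the first and +0.6 kcal/mol in the second. Between a reaction that moves a hydrogen and one that leaves its hydrogens in place, the zero-point step is the lower where a hydrogen is among the atoms whose bonds form or break, as in 78 of 100 pairs of this kind. The modes above 2,500 cm-1 are the stretches of the bonds to hydrogen; in the second reaction the hydrogen whose bond breaks has no such stretch at the saddle point, and that stretch's zero-point energy comes off the barrier.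
B: Now the carbamate ring among other cleavages of its shape.
A: Within the family of four-atom cleavages, the first reaction's zero-point step, -2.2 kcal/mol, lies between the first and the last tenth of the 2,894 reactions from one molecule with no hydrogen among the atoms whose bonds form or break, whose changing bonds close a ring of four: median -1.9, first and last tenth -3.3 and -0.8 kcal/mol. For the propoxy chain and its relatives, -3.3 kcal/mol is the second reaction's zero-point step; the 830 reactions from one molecule, where a hydrogen goes from carbon to carbon, have a median of -3.7, with the first tenth at -5.2 and the last at -2.7 kcal/mol: it lies between the two tenths. Returning to the opening question on the carbamate ring and the propoxy chain, counted as the first reaction's barrier less the second's, the gap is +2.8 kcal/mol in electronic energy and +3.3 kcal/mol in free energy (low modes after Grimme, 1 M): it has moved by no more than 1.0 kcal/mol.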